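The reaction as drawn is `C1N(C(=O)CCC)C(=O)/[C:1]1=[C:4](/[CH2:7]OC(CCC)=O)C.[O:6][N:9]1C(=O)c2ccccc2C1=O>>C(C(=O)O[CH:7]/[C:4](=[C:1]1/C(N(C1)C(=O)CCC)=O)C)CC.c12ccccc1C([N:9]([OH:6])C2=O)=O`. As drawn, the step is a hydrogen atom transfer to the phthalimide N-oxyl radical.

On the left stand the substrate and the phthalimide oxyl. In the substrate, C7 carries H7, a second hydrogen and an acyloxy group, and it is bonded to C4. C4 bears a methyl group and is double bonded to C1. C1 belongs to a four-membered lactam ring, and the ring nitrogen carries an acyl group. In the phthalimide oxyl, O6 is drawn as the radical centre on N9, and N9 stands between two carbonyl groups in a five-membered ring fused to a benzene ring. On the right, C7 is drawn as a carbon radical with one hydrogen, and the former H7 is bonded to O6. The C7-H7 bond breaks and the H7-O6 bond forms.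

The forecaster saw the structures, the changing bonds, the method and the questions, but no number. The forecaster reasoned that the electrophilic oxygen radical would remove H7 and leave a carbon radical delocalised over C7 and C1 and into the lactam carbonyl. The forecaster judged that the ester oxygen should add some lone-pair stabilisation. It reasoned that the C7-H7 bond should be weaker than the new oxygen-hydrogen bond. A mildly exothermic step and a slightly early transition state would then be expected. The forecaster argued that polar effects should oppose the stabilisation, since the acyloxy group and the lactam carbonyl should draw charge from C7. It expected only part of the delocalisation to be felt at the transition state, since the forming radical centre would have to align with the double bond. The forecaster concluded that the barrier should resemble those of abstractions from activated carbon-hydrogen bonds, with an addition from the weak contacts that bind the partners. At the transition state, the forecaster pictured H7 nearly centred between C7 and O6. It reasoned that the short natural length of an oxygen-hydrogen bond should offset the early character.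

The energies and geometries rest on a neural network potential, OrbMol v2. The potential imitates ωB97M-V with def2-TZVPD. A small network trained on similar steps at the potential's target DFT level corrected each electronic energy. Throughout, numbers mean gas-phase electronic energy, measured from the partners' complex.

What is the barrier? The calculation returns a barrier of 22.4 kcal/mol. The blind guess of 13.0 kcal/mol for the barrier lies 9.4 kcal/mol under the calculated value. The step as a whole has an energy change of -0.4 kcal/mol between the path's two minima, with the products still together as one complex. The barrier is counted from a single conformer and arrangement of the partners, and a lower one is not ruled out.

Now the geometry, beginning with the bonds around the transferring hydrogen. The bond joining C7 to C4 shows a C7-C4 distance of 1.49 Å at the path's reactant end, a C7-C4 distance of 1.46 Å in the transition state and a C7-C4 distance of 1.38 Å at the product end. Next along the substrate, the double bond as drawn has C4-C1 of length 1.32 Å at the start of the path, a C4-C1 distance of 1.33 Å in the transition state and a C4-C1 distance of 1.38 Å at the product end of the path. In the other partner, the optimised structures have N9-O6 at 1.25 Å at the path's reactant end, an N9-O6 distance of 1.32 Å at the saddle point and an N9-O6 distance of 1.36 Å at the path's end.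

The bond that breaks comes next, with C7-H7 at 1.09 Å in the path's first minimum. The saddle point shows C7-H7 of length 1.31 Å. The guess of 1.28 Å for C7-H7 is 0.03 Å shorter than the calculated value. For the bond that forms, the product has an H7-O6 length of 0.97 Å at the end of the path, and the saddle point has H7-O6 at 1.22 Å at the saddle. The forecast of 1.23 Å for H7-O6 is 0.01 Å longer than the calculated value. Electronic energies hold no zero-point energy, while a hydrogen moves in this step.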